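Look at the groups around the reacting atoms in the drawing: `NCCCN1CC2(C[CH2:3]C(CC2)(CCC)CCC)CC1.c1cccc2C([N:5](C(c21)=O)[O:9])=O>>[CH:3]1C(CC[C@]2(CN(CC2)CCCN)C1)(CCC)CCC.[N:5]1([OH:9])C(=O)c2ccccc2C1=O`. On the left, C3 is a ring methylene of a six-membered carbon ring, and it carries H3. One neighbour of C3 is the ring carbon bearing two propyl groups. The other is a methylene joined to the spiro carbon. That spiro carbon also belongs to a five-membered ring with a tertiary amine nitrogen, and this nitrogen carries a three-carbon chain with a primary amine at its tip. What about the partner? In the phthalimide oxyl, the radical oxygen O9 sits on N5, and N5 lies between the two carbonyl groups of the imide ring.

Which bonds have to change? H3-O9 forms and C3-H3 breaks. As drawn, the step is a hydrogen atom transfer to the phthalimide N-oxyl radical.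

What would you expect from these structures? The forecaster saw the drawings, the changing bonds, the method and what was asked, and no number. The forecaster reasoned that C3 has no activating neighbour. It thought both amine nitrogens too far away to help the developing radical, so it judged C3-H3 an ordinary, strong bond. The forecaster argued that the oxygen-hydrogen bond formed would be notably weaker, since delocalisation over nitrogen and oxygen should stabilise the radical. An uphill step was expected from this, and the forecaster expected a late transition state with H3 closer to O9 than to C3. It expected the neighbouring carbon with its two propyl groups to raise the barrier slightly.

Now, how long are the two bonds at the saddle point? The saddle point shows lengths of 1.22 Å for H3-O9 and 1.34 Å for C3-H3. The forecast of 1.20 Å for H3-O9 is 0.02 Å shorter than the calculated value. For the breaking bond, the forecast of 1.33 Å for C3-H3 is 0.01 Å shorter than the calculated value. For comparison, the computation finds a C3-H3 length of 1.10 Å at the reactant end and H3-O9 at 0.97 Å in the path's last minimum. And the link between N5 and O9, drawn single on both sides? Computed structures have N5-O9 measuring 1.25 Å at the start of the path, N5-O9 at 1.33 Å at the saddle point and N5-O9 at 1.36 Å at the path's end.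

What is the barrier, then? Here the measure is gas-phase electronic energy, from the two partners' complex. OrbMol v2 (a neural network potential) produced structures and energies. The potential approximates ωB97M-V/def2-TZVPD. Each electronic energy includes a correction from a small network taught on similar steps at the potential's target DFT level. You arrive at a barrier that comes to 28.5 kcal/mol. The blind guess of 17.0 kcal/mol for the barrier lies 11.5 kcal/mol under the calculated value. And the energy of the products? The step comes with a 15.4 kcal/mol reaction energy between the two end minima, the products lying together as one complex. Only one starting arrangement and conformer of the partners was followed. Electronic energies contain no zero-point energy, while a hydrogen moves in this step.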